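Faced with `CC(C)/[CH:5]=[S+:3]/[O-:1].C[C:7](C(=O)C(F)(F)F)=[CH2:8]>>CC(C)[C@@H:5]1[S:3][O:1][CH2:8][C@@:7]1(C)C(=O)C(F)(F)F`, the forecaster reasoned that the trifluoroacetyl group on C7 should make C8 the electrophilic end of the alkene. As drawn, from left to right, this step is a 1,3-dipolar cycloaddition of a sulfine (a thiocarbonyl oxide) to an alkene. Partner A is `CC(C)/[CH:5]=[S+:3]/[O-:1]`, which bears O1, S3 and C5, and partner B is `[CH2:8]=[C:7](C)C(=O)C(F)(F)F`, which bears C7 and C8.

We stay with the drawing for a moment and read it together. C5 carries the isopropyl group and one hydrogen. C7 carries a methyl group and the trifluoroacetyl group, and C8 is the methylene end. Two bonds form, C5-C7 and O1-C8, and the product `CC(C)[C@@H:5]1[S:3][O:1][CH2:8][C@@:7]1(C)C(=O)C(F)(F)F` is a five-membered ring of C5, S3, O1, C8 and C7. C5-S3 drops to a single bond, and C7-C8 drops to a single bond as well.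

Now we go back to the forecaster's line of thought. The forecaster reasoned that O1 should be the nucleophilic end of the dipole. It reasoned that O1-C8 should be the leading bond at the transition state. The forecaster argued that C5-C7 should lag because two heavily substituted carbons would have to meet. It expected O1 to sit close to C8 and C5 to stay well apart from C7. The forecaster reasoned that a reactive sulfine and an activated alkene should decide the height of the barrier. The forecaster weighed one developed bond against one lagging bond and concluded that the transition state should be central.

We leave that on the board and turn to the calculation, one question at a time. The calculation follows the step from the complex to the product, and the path runs in one stage.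

What do the lengths say? The ring of the product has O1-C8 at 1.42 Å at the product end of the path, and the optimised structure of the transition state has O1-C8 at 1.82 Å at the transition state. The forecast of 2.05 Å for O1-C8 came out 0.23 Å too long. We take the other new bond in the same way: the product has C5-C7 at 1.58 Å at the product end of the path, and the transition state has C5-C7 at 2.59 Å at the transition state. The forecast of 2.55 Å for C5-C7 came out 0.04 Å too short, which counts as a hit.

Lengths alone leave us wanting a second measure, so we write down its definition. Bond orders are Wiberg bond orders in the IAO basis and charges are IAO charges, at B3LYP-D3(BJ)/def2-SVP. How far have the bonds come? The new bonds show O1-C8 with a bond order of 0.53 at the transition state and C5-C7 with a bond order of 0.21. O1-C8 stands at 53% of its change in bond order, and C5-C7 stands at 22% of its change in bond order. The two forming bonds have made 37% of their change in bond order on average. The step has a synchronicity of 0.58 at the transition state. The blind forecast that the transition state would be central does not hold: this is an early transition state. Along the path C5-C7 lags behind O1-C8. Around the ring we also find C5-S3 with a bond order of 1.41 at the transition state, C7-C8 with a bond order of 1.32 and S3-O1 with a bond order of 1.05.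

Next we look across the gap between the two molecules. Partner A has given up 0.11 e of charge at the transition state, and partner B has taken up 0.11 e of charge at the transition state.

That brings us to the energies, and we fix our convention on the board. Barriers are counted from the complex of the two partners; unless something else is named they are given in electronic energy, in the gas phase, at PBE0-D3(BJ)/def2-TZVP//B3LYP-D3(BJ)/def2-SVP. What does it cost to bring each molecule into its shape at the saddle point? The electronic distortion energy of partner A at B3LYP-D3(BJ)/def2-SVP in the gas phase, 11.6 kcal/mol, is smaller than that of partner B, 12.7 kcal/mol. Against that cost stands an electronic interaction energy of -23.3 kcal/mol between the two distorted partners at the transition state at B3LYP-D3(BJ)/def2-SVP in the gas phase. For the step as a whole we have a reaction energy of -18.8 kcal/mol in electronic energy between the minima at the two ends of the path at PBE0-D3(BJ)/def2-TZVP//B3LYP-D3(BJ)/def2-SVP in the gas phase.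

How high is the climb? The barrier in electronic energy above the complex of the two partners in the gas phase, always with the saddle point and the minima on both sides as optimised at B3LYP-D3(BJ)/def2-SVP, comes to 11.4 kcal/mol at B3LYP-D3(BJ)/def2-SVP, 15.1 kcal/mol at B3LYP/6-31G(d), 18.5 kcal/mol at B3LYP-D3(BJ)/def2-TZVP, 20.5 kcal/mol at ωB97M-V/def2-TZVP and 16.1 kcal/mol at PBE0-D3(BJ)/def2-TZVP. The blind forecast of 17.0 kcal/mol for the barrier in electronic energy above the complex of the two partners at PBE0-D3(BJ)/def2-TZVP//B3LYP-D3(BJ)/def2-SVP in the gas phase came out 0.9 kcal/mol too high, which counts as a hit. The transition state computed for this step is the exo one.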